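Start with what sits on the reacting atoms in the step as drawn: `CC(=O)[C:5]#[N+:7][O-:1].COC(=O)[C:4]#[N:6]>>COC(=O)[c:4]1[o:1][n:7][c:5](C(C)=O)[n:6]1`. C5 carries an acetyl group, and its neighbour N7 carries O1. C4 carries a methyl ester group, and its neighbour is N6. Which bonds must form? Read the product and you have them: C5-N6 and O1-C4. C5-N7 and N6-C4 are drawn as triple bonds on the left and as double bonds on the right.

As drawn, from left to right, this step is a 1,3-dipolar cycloaddition of a nitrile oxide to a cyano group.

Where do you find the saddle point? The calculation optimised it, and the minima on both sides, at B3LYP-D3(BJ)/def2-SVP in the gas phase, and at that saddle point the reacting atoms form a ring of five atoms. Every other level you meet today is a single point on those geometries. That leaves you two questions. How high is the barrier? And how far does its number differ from one level to the next? Unless the sentence names something else, read every energy as electronic energy at B3LYP-D3(BJ)/def2-SVP in the gas phase and every barrier as measured from the separated molecules.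

Take the shifts first, and begin with the dispersion term. At B3LYP-D3(BJ)/def2-SVP, in electronic energy, the D3(BJ) dispersion term lowers the barrier, counted from the separated molecules, by 4.8 kcal/mol. Now change the basis set alone: what happens? Set against B3LYP-D3(BJ)/def2-SVP, B3LYP-D3(BJ)/6-31G(d)//B3LYP-D3(BJ)/def2-SVP lowers the barrier, counted from the separated molecules, by 1.2 kcal/mol; both barriers are in electronic energy in the gas phase. And what if functional and basis set both change? Here is the first such level. Set against B3LYP-D3(BJ)/def2-SVP, M06-2X/def2-TZVP//B3LYP-D3(BJ)/def2-SVP raises the barrier, counted from the separated molecules, by 7.0 kcal/mol; both barriers are in electronic energy in the gas phase. Here is the second. Set against B3LYP-D3(BJ)/def2-SVP, ωB97X-D/6-311+G(d,p)//B3LYP-D3(BJ)/def2-SVP raises the barrier, counted from the separated molecules, by 5.2 kcal/mol; both barriers are in electronic energy in the gas phase.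

What do the barriers themselves come to, then? With the saddle point and the minima on both sides kept as optimised at B3LYP-D3(BJ)/def2-SVP, the barrier in electronic energy above the separated molecules in the gas phase comes to 7.2 kcal/mol at B3LYP-D3(BJ)/def2-SVP, 12.0 kcal/mol at B3LYP/def2-SVP, 6.0 kcal/mol at B3LYP-D3(BJ)/6-31G(d), 14.2 kcal/mol at M06-2X/def2-TZVP and 12.4 kcal/mol at ωB97X-D/6-311+G(d,p).

One more question: what separates the two sides of the drawn reaction? The calculation arrives at a -54.7 kcal/mol reaction energy between the separate, relaxed molecules of the two sides, in electronic energy at B3LYP-D3(BJ)/def2-SVP in the gas phase, alongside a -50.4 kcal/mol reaction energy between the separate, relaxed molecules of the two sides, in electronic energy at B3LYP/def2-SVP//B3LYP-D3(BJ)/def2-SVP in the gas phase. Beside these you can write a -57.1 kcal/mol reaction energy between the separate, relaxed molecules of the two sides, in electronic energy at B3LYP-D3(BJ)/6-31G(d)//B3LYP-D3(BJ)/def2-SVP in the gas phase. For the two remaining levels you get a -57.2 kcal/mol reaction energy between the separate, relaxed molecules of the two sides, in electronic energy at M06-2X/def2-TZVP//B3LYP-D3(BJ)/def2-SVP in the gas phase and a -56.6 kcal/mol reaction energy between the separate, relaxed molecules of the two sides, in electronic energy at ωB97X-D/6-311+G(d,p)//B3LYP-D3(BJ)/def2-SVP in the gas phase.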